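The reactant `[CH2:1]=[CH:7]/[CH:3]=[CH:8]\[CH2:6]F` carries a fluorine on C6, a saturated carbon that also holds the hydrogen H6. C6 is joined to C8, and from there a chain of four unsaturated carbons runs through C3 and C7 to the terminal methylene carbon C1. The double bond between C8 and C3 is drawn cis, and so the two ends of the five-carbon chain lie on the same side of it. In the product `C/C=C\C=C\F` the hydrogen has changed ends. The labelled equation is `F[CH2:6]/[CH:8]=[CH:3]\[CH:7]=[CH2:1]>>F/[CH:6]=[CH:8]/[CH:3]=[CH:7]\[CH3:1]`.

The bookkeeping can be read from the drawings. H6-C6 breaks and H6-C1 forms. C6-C8 rises to a double bond, and C3-C7 rises to a double bond. C8-C3 drops to a single bond, and C7-C1 drops to a single bond. The fluorine stays on C6 throughout, which ends as a vinylic carbon, while C1 ends as a methyl group. Six atoms take part: the five carbons and the migrating hydrogen.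

The saddle point and the minima on both sides were optimised at B3LYP-D3(BJ)/def2-SVP; every other level treated below is a single point on those geometries. Two questions are open. How high is the barrier for moving H6 from C6 to C1, and how much does that number move when the functional or the basis set is exchanged? As for conventions, unless something else is named, an energy here is an electronic energy at B3LYP-D3(BJ)/def2-SVP in the gas phase, and a barrier is counted from the reactant at its lowest located minimum.

At the geometry's own level the calculation gives a 31.9 kcal/mol barrier in electronic energy above the reactant at its lowest located minimum at B3LYP-D3(BJ)/def2-SVP in the gas phase. For the same functional with its dispersion term left out, the calculation gives a 33.1 kcal/mol barrier in electronic energy above the reactant at its lowest located minimum at B3LYP/def2-SVP//B3LYP-D3(BJ)/def2-SVP in the gas phase. The next functional, in the same basis set, yields a 34.4 kcal/mol barrier in electronic energy above the reactant at its lowest located minimum at M06-2X/def2-SVP//B3LYP-D3(BJ)/def2-SVP in the gas phase. In the triple-zeta basis set that functional yields a 35.1 kcal/mol barrier in electronic energy above the reactant at its lowest located minimum at M06-2X/def2-TZVP//B3LYP-D3(BJ)/def2-SVP in the gas phase. Of the two range-separated functionals, one gives a 34.3 kcal/mol barrier in electronic energy above the reactant at its lowest located minimum at ωB97M-V/def2-SVP//B3LYP-D3(BJ)/def2-SVP in the gas phase. The other gives a 34.0 kcal/mol barrier in electronic energy above the reactant at its lowest located minimum at ωB97X-D/def2-TZVP//B3LYP-D3(BJ)/def2-SVP in the gas phase.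

The reaction energies form a separate matter. The calculation gives a reaction energy of -4.5 kcal/mol in electronic energy between the separate, relaxed molecules of the two sides at B3LYP-D3(BJ)/def2-SVP in the gas phase. Across the other levels the two ends of the range are a reaction energy of -4.1 kcal/mol in electronic energy between the separate, relaxed molecules of the two sides at M06-2X/def2-TZVP//B3LYP-D3(BJ)/def2-SVP in the gas phase and a reaction energy of -4.9 kcal/mol in electronic energy between the separate, relaxed molecules of the two sides at ωB97X-D/def2-TZVP//B3LYP-D3(BJ)/def2-SVP in the gas phase.

What remains is each displacement of the barrier against the geometry's own level, in the same order of levels. According to the calculation, going from B3LYP-D3(BJ)/def2-SVP to B3LYP/def2-SVP//B3LYP-D3(BJ)/def2-SVP, in electronic energy in the gas phase, raises the barrier, counted from the reactant at its lowest located minimum, by 1.2 kcal/mol. Going from B3LYP-D3(BJ)/def2-SVP to M06-2X/def2-SVP//B3LYP-D3(BJ)/def2-SVP, in electronic energy in the gas phase, raises the barrier, counted from the reactant at its lowest located minimum, by 2.5 kcal/mol. Going from B3LYP-D3(BJ)/def2-SVP to M06-2X/def2-TZVP//B3LYP-D3(BJ)/def2-SVP, in electronic energy in the gas phase, raises the barrier, counted from the reactant at its lowest located minimum, by 3.1 kcal/mol. Going from B3LYP-D3(BJ)/def2-SVP to ωB97M-V/def2-SVP//B3LYP-D3(BJ)/def2-SVP, in electronic energy in the gas phase, raises the barrier, counted from the reactant at its lowest located minimum, by 2.4 kcal/mol. Going from B3LYP-D3(BJ)/def2-SVP to ωB97X-D/def2-TZVP//B3LYP-D3(BJ)/def2-SVP, in electronic energy in the gas phase, raises the barrier, counted from the reactant at its lowest located minimum, by 2.1 kcal/mol.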